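`C[C:8]#[N+:6][CH2-:7].CCO[C:9]#[CH:5]>>CCO[C:9]1=[CH:5][CH2:7][N:6]=[C:8]1C`

`C[C:8]#[N+:6][CH2-:7].CC(C)(C)[C:9]#[CH:5]>>CC(C)(C)[C:9]1=[CH:5][CH2:7][N:6]=[C:8]1C`

The two reactions drawn here belong to one class: read from left to right, each is a 1,3-dipolar cycloaddition of a nitrile ylide to an alkyne.

The ethoxy member and the tert-butyl member start from the same nitrile ylide. Its chain runs from C8, a carbon bearing a methyl group, through a triple bond to N6, which carries the formal positive charge, and on to the methylene end C7, which carries the formal negative charge. The partner in each member is a terminal alkyne whose triple bond joins C5, the carbon with the hydrogen, to C9. Two bonds form in each reaction, C8-C9 and C7-C5, and no bond breaks as drawn. C9-C5, a triple bond in the alkyne, stands as a double bond in the product. The one changed group sits on C9, an atom that gains a bond: the ethoxy member has an ethyl group joined to C9 through oxygen, and the tert-butyl member has a quaternary carbon with three methyl groups joined directly to C9. Each product is a five-membered ring made up of C9, C5, C7, N6 and C8. The ring holds a carbon-nitrogen double bond at C8, which keeps its methyl group, and C7 is a ring methylene between N6 and C5.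

The numbers compared are electronic energies at B3LYP-D3(BJ)/def2-SVP; a barrier means, for both members, the height above the separated molecules; at 1.0 kcal/mol or less a gap counts as too close to call; both media use one set of geometries, optimised in the gas phase. In the gas phase the barrier is 4.7 kcal/mol for the ethoxy member and 6.3 kcal/mol for the tert-butyl member: the ethoxy member has the lower barrier, by 1.6 kcal/mol. For the ethoxy member the barrier in a conductor-like polarizable continuum model of toluene is 5.8 kcal/mol, for the tert-butyl member it is 7.3 kcal/mol; between the two lies a gap of 1.5 kcal/mol, the ethoxy member being the lower. The ethoxy member's barrier moves by +1.1 kcal/mol from the gas phase to the conductor-like model of toluene, the tert-butyl member's by +1.0 kcal/mol; the gap, the tert-butyl member's barrier less the ethoxy member's, goes from +1.6 kcal/mol to +1.5 kcal/mol: a move of 0.1 kcal/mol. With 242 pairs of 245 reactions of this class counted, a barrier's move has a median size of 1.0 kcal/mol, a gap's move one of 0.2 kcal/mol, and eight of ten gaps move by no more than 0.5 kcal/mol; of the 167 pairs whose gap is called in the gas phase, the order in the conductor-like model of toluene is the same in 159, the reverse in none and too close to call in 8; the class's count takes in this pair too. As for a further pair of this class, the gap in the gas phase stands for the gap in the conductor-like model of toluene, give or take 0.5 kcal/mol in eight cases of ten; against a gap's 0.2 kcal/mol, a barrier's own median move is 1.0 kcal/mol: twice as much or more; none of these numbers says how accurate the continuum model is. Worked on this pair: a move of 0.1 kcal/mol, within the allowance of 0.5 kcal/mol; the pair's order holds: the ethoxy member has the lower barrier in the gas phase and in the conductor-like model of toluene.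

How often such an estimate holds was counted on some computed cases of the class; for further cases it may hold less often.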